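Question: in `CN1[CH2:4][C:6](c2ccccc2F)=[C:2](C)[CH2:8]1>>Cn1[cH:4][c:6](-c2ccccc2F)[c:2](C)[cH:8]1.[H][H]`, with H4-H8 to be made and H4-C4 and C8-H8 to be broken, what are the molecules, what changes between which atoms, and what is the barrier of this step?

The step drawn here, read from left to right, is a loss of dihydrogen from a five-membered ring (a 1,4-elimination across the ring).

The reactant is a neutral dihydropyrrole. Its five-membered ring consists of one nitrogen and the four carbons C4, C6, C2 and C8. C4 and C8 are each bonded to the nitrogen, and the one double bond of the ring joins C6 and C2. The nitrogen carries a methyl group. C6 carries an ortho-fluorophenyl group, bonded through the phenyl carbon next to the carbon that bears fluorine. C2 carries a methyl group. C4 and C8 are methylene carbons with two hydrogens each: H4 is one of the pair on C4, and H8 is one of the pair on C8.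

The two reacting hydrogens therefore stand on the two ring carbons that flank the nitrogen. These carbons are linked in the other direction around the ring through C6 and C2. The ring is unsymmetrical as drawn: C4 is bonded to the carbon with the aryl group, and C8 to the carbon with the methyl group.

Two bonds break, H4-C4 and C8-H8, and one forms, H4-H8. Within the ring, C4-C6 rises to a double bond, C2-C8 rises to a double bond, and C6-C2 drops to a single bond. The bonds from the nitrogen to C4, to C8 and to its methyl group stay as drawn, and so do the bonds to the aryl group and to the methyl group on C2.

New in the product is a pyrrole ring, in which C4 and C8 each bear one hydrogen, and beside it stands a free molecule of dihydrogen.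

Counted from the reactant at its lowest located minimum; in this class one molecule passes through the saddle point; all at B3LYP-D3(BJ)/def2-SVP, geometries and harmonic frequencies too, as an ideal gas at 298.15 K and 1 atm. Added here are the changes in zero-point energy and thermal enthalpy and the entropy term, which is minus the temperature times the change in entropy. This reaction's barrier: 45.6 kcal/mol in electronic energy, 41.8 kcal/mol in free energy; the correction is -3.8 kcal/mol. Over 159 counted reactions of the class: a median of -4.1 kcal/mol, -4.8 kcal/mol to -3.7 kcal/mol for four in five; here it lies inside that range. Among these reactions a correction of -4.1 kcal/mol brought the electronic barrier to the one in free energy, within a margin of 0.7 kcal/mol, in at least four cases in five. Here: 41.5 kcal/mol with the median correction, 41.8 kcal/mol by the calculation: 0.3 kcal/mol apart, inside the margin.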